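A paper quotes one barrier for a step like this one, a colleague quotes another for the same saddle point: what separates the two, and what margin do I keep on a related step?

Start with what sits at the reacting atoms in `CC[CH2:3][NH:2][CH:1]=[O:9]>>[H]/[N:2]=[CH:1]/[O:9][CH2:3]CC`: C3 is the methylene end of a propyl chain, bearing two hydrogens and the ethyl remainder of that chain; N2 bears one hydrogen and links C3 to C1; and C1 bears one hydrogen and the double bond to O9.

The class of this step gathers steps that start from one molecule, drawn from two public data sets and recomputed at one level, in each of which, as here, a carbon-oxygen bond forms, a carbon-nitrogen bond breaks, a carbon-nitrogen single bond becomes a double bond and a carbon-oxygen double bond becomes a single bond.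

Membership goes by the changing bonds and by which of them share an atom, not by what else the molecule bears; the largest member has 10 non-hydrogen atoms.

The reactant is the formamide of propylamine, an open-chain secondary amide with no formal charge, and the product is an isomer of it. The labelled atoms run along one line in the drawing, from C3 to N2 to C1 to O9, with three bonds between the two ends. The new bond joins those ends: C3-O9 forms, and C3-N2 breaks in the same step. Of the two bonds between them, N2-C1 rises to a double bond and C1-O9 drops to a single bond. At the saddle point the reacting atoms form a ring of four atoms. The product is propyl formimidate, in which O9 bears the propyl chain and N2 bears its hydrogen and the double bond to C1.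

In this class one molecule passes through the saddle point; its barriers here are measured from the minimum at the reactant end of the path, at B3LYP-D3(BJ)/def2-SVP, on that level's own geometries and harmonic frequencies, the gas ideal at 1 atm, 298.15 K.

Three terms lead from the electronic barrier to the free energy of activation: zero-point energy, thermal enthalpy, and minus the temperature times the entropy, each as a change.

In free energy the barrier of this step reads 68.3 kcal/mol, in electronic energy 70.8 kcal/mol: they differ by the correction, -2.5 kcal/mol.

-2.3 kcal/mol is the median correction over 111 of the class's steps, and -3.1 kcal/mol to -1.1 kcal/mol holds four in five of them; the step told here lies inside that range.

On a further step of the class take 2.3 kcal/mol off the electronic barrier and keep a margin of 1.2 kcal/mol: that held in at least four of five counted steps.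

Here: 70.8 kcal/mol less 2.3 kcal/mol leaves 68.5 kcal/mol, against 68.3 kcal/mol computed: 0.2 kcal/mol apart, inside the margin.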